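Note to self, reading the drawing before anything else: `CC(=O)[CH:1]=[N+:2]=[N-:3].C[C:7](C)=[N:8]C(F)(F)F>>CC(=O)[C@@H:1]1[N:2]=[N:3][N:8](C(F)(F)F)[C:7]1(C)C`. On the diazo side, C1 carries one hydrogen and an acetyl group, and it is bonded to N2, the middle nitrogen with the formal plus charge. N3 is the terminal nitrogen, with the formal minus charge, and nothing else is attached to it. On the imine side, C7 carries two methyl groups and is double-bonded to N8, and N8 carries the trifluoromethyl group. The labels pair the atoms up: C1 with C7, N3 with N8.

The step drawn here, read from left to right, is a 1,3-dipolar cycloaddition of a diazo compound to an imine.

Two bonds form, C1-C7 and N3-N8, so the product has a ring of five atoms: C1, N2, N3, N8 and C7. N2 stands between the two reacting ends and forms no new bond of its own. C1-N2 drops to a single bond, and C7-N8 drops to a single bond. The formal charges on N2 and N3 are gone in the drawn product, where these two nitrogens share a double bond. N8 ends up bonded to N3, C7 and the trifluoromethyl carbon, and C7 to C1, N8 and its two methyl groups. C1 is a stereocentre in the drawn product and still bears its hydrogen and the acetyl group. That acetyl group is untouched in the drawing: its carbon-oxygen double bond appears on both sides.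

Conventions, for my later self. What follows is electronic energy at B3LYP-D3(BJ)/def2-SVP in the gas phase wherever nothing else is named, with each barrier counted from the complex of the two partners. For the bonds, charges are IAO charges and bond orders are Wiberg bond orders in the IAO basis.

Which distances belong to C1-C7 and N3-N8 partway up the path? 26% into the stretch of the path in which the bonds change, the electronic energy at B3LYP-D3(BJ)/def2-SVP in the gas phase stands at 27.2 kcal/mol above the complex of the two partners; C1-C7 is 2.11 Å long (bond order 0.35), N3-N8 is 2.29 Å long (0.20).

Where does the transition state lie? The transition state comes at 33% of the stretch of the path in which the bonds change. Judged by how far the bond changes have come, the transition state is early.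

How high is that point? The climb comes out as a barrier of 28.8 kcal/mol in electronic energy above the complex of the two partners at B3LYP-D3(BJ)/def2-SVP in the gas phase. Right beside it stands a barrier of 28.1 kcal/mol in electronic energy above the complex of the two partners at ωB97M-V/def2-TZVP//B3LYP-D3(BJ)/def2-SVP in the gas phase.

Do C1-C7 and N3-N8 change together, or one after the other? Along the path N3-N8 lags behind C1-C7. In numbers, C1-C7 is half changed at 32% of the stretch of the path in which the bonds change, and N3-N8 is half changed at 53% of that stretch. The path runs in one stage.

Back to C1-C7 and N3-N8: 97% into the stretch of the path in which the bonds change, the electronic energy at B3LYP-D3(BJ)/def2-SVP in the gas phase stands at 5.6 kcal/mol above the complex of the two partners; C1-C7 is 1.55 Å long (bond order 0.95), N3-N8 is 1.44 Å long (1.02).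

The point at 97% of that stretch is not the path's end: its energy stands 6.5 kcal/mol above the minimum at the product end of the path. The calculation gives a reaction energy of -0.9 kcal/mol in electronic energy between the minima at the two ends of the path at B3LYP-D3(BJ)/def2-SVP in the gas phase.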